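The forecaster could see the drawn structures, the bonds that change, the level and the medium. It could see no number from the calculation. I begin where it began, with the drawing: `O=C[C:7]#[N+:5][S-:9].COC(=O)[C:4]#[C:1]c1ccccc1>>COC(=O)[c:4]1[s:9][n:5][c:7](C=O)[c:1]1-c1ccccc1`.

The step drawn here, read from left to right, is a 1,3-dipolar cycloaddition of a nitrile sulfide to an alkyne.

Partner A is `O=C[C:7]#[N+:5][S-:9]`, which bears N5, C7 and S9, and partner B is `COC(=O)[C:4]#[C:1]c1ccccc1`, which bears C1 and C4.

I read partner A along its chain. C7 carries the formyl group. C7 is joined to N5 by a triple bond, and N5 carries S9. N5 has a formal plus charge and S9 a formal minus charge. Partner B has a triple bond between C4 and C1. C4 carries the ester group and C1 carries the phenyl ring.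

The product holds a five-membered ring. Its atoms run S9, N5, C7, C1, C4 and back to S9. I commit to the bookkeeping: two bonds form, C7-C1 and S9-C4. C7-N5 and C1-C4 remain as ring bonds. The formyl group stays on C7, the phenyl ring on C1 and the ester group on C4.

Now the forecaster's turn. The forecaster reasoned that the formyl group would make C7 a good acceptor. It expected C1 to push electrons toward C7. It expected C7-C1 to be the tighter of the two contacts at the transition state. The forecaster mistakenly thought that the ester group would suit C4 to attack by sulfur, though the ester makes the far alkyne carbon, C1, the electrophilic one. It reasoned that sulfur would be large and that its bonds to carbon would be long. It expected S9-C4 to stand well out at the saddle point.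

The forecaster pictured two long new bonds and two fragments that would be barely bent. It concluded that the transition state would resemble the separated molecules and that it would be early. The forecaster argued that the small distortion would keep the barrier down. It expected the strong release of energy on closing the ring to do the same. It guessed one figure for that barrier.

I leave the forecast there and turn to the calculation. I want the separated partners before the saddle point. Partner A has the HOMO of partner A at -6.8 eV at B3LYP-D3(BJ)/def2-SVP and the LUMO of partner A at -3.1 eV at B3LYP-D3(BJ)/def2-SVP. Partner B has the HOMO of partner B at -6.9 eV at B3LYP-D3(BJ)/def2-SVP and the LUMO of partner B at -1.9 eV at B3LYP-D3(BJ)/def2-SVP. The gap from the HOMO of partner A to the LUMO of partner B at B3LYP-D3(BJ)/def2-SVP, 4.9 eV, is larger than the gap from the HOMO of partner B to the LUMO of partner A at B3LYP-D3(BJ)/def2-SVP, 3.7 eV.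

Next comes the geometry of the saddle point, one new bond at a time. The carbon-carbon contact comes in with C7-C1 at 2.46 Å at the transition state. The forecast of 2.20 Å for C7-C1 came out 0.26 Å too short. The sulfur contact stands with S9-C4 at 2.57 Å. The forecast of 2.55 Å for S9-C4 came out 0.02 Å too short, which counts as a hit. For scale I take the other end of the path, with C7-C1 at 1.45 Å at the product end of the path and S9-C4 at 1.74 Å.

Energy is next. The level is ωB97M-V/def2-TZVP//B3LYP-D3(BJ)/def2-SVP in the gas phase and the energies are given in electronic energy, unless something else is named; a barrier is counted from the separated molecules. The whole step carries a -91.7 kcal/mol reaction energy in electronic energy between the separate, relaxed molecules of the two sides at ωB97M-V/def2-TZVP//B3LYP-D3(BJ)/def2-SVP in the gas phase. For the climb to the saddle point, the calculation gives a barrier in electronic energy above the separated molecules at ωB97M-V/def2-TZVP//B3LYP-D3(BJ)/def2-SVP in the gas phase that comes to 9.5 kcal/mol. The blind forecast of 13.0 kcal/mol for the barrier in electronic energy above the separated molecules at ωB97M-V/def2-TZVP//B3LYP-D3(BJ)/def2-SVP in the gas phase came out 3.5 kcal/mol too high.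

That leaves the look of the saddle point. Charges are IAO charges and bond orders are Wiberg bond orders in the IAO basis, at B3LYP-D3(BJ)/def2-SVP. I read the two new contacts: a C7-C1 bond order of 0.19 at the transition state and an S9-C4 bond order of 0.23. The two bonds inherited from the partners stand with a C7-N5 bond order of 2.12 and a C1-C4 bond order of 2.47. C7-C1 stands at 15% of its change in bond order, and S9-C4 stands at 20% of its change in bond order. On average the two forming bonds stand at 17% of their change in bond order. The pair of new bonds has a synchronicity of 0.87 at the transition state. At the transition state, S9-C4 and C7-C1 are about equally far along. Along the path the bonds change in one stage. As for the position on the path, the blind forecast that the transition state would be early holds: the saddle point is early.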